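The question is which bonds change in this step, how far and which way its barrier is corrected between two kinds of energy, and what margin a further step of its class needs. In `C[CH:4](C#N)[CH:1](O)[N:7]=[CH2:9]>>[H]/[O+]=[C-:1]\[N:7]=[CH2:9].C[CH2:4]C#N`, C1 carries a hydroxyl group, H1 and the imine nitrogen N7, and its neighbour C4 carries a methyl group, a cyano group and a hydrogen of its own. The bonds that change in this step: a carbon-hydrogen bond forms, a carbon-carbon bond breaks, a carbon-hydrogen bond breaks and a carbon-oxygen single bond becomes a double bond; the members of its class, steps that start from one molecule, drawn from two public data sets and recomputed here, share this pattern. The sorting looks at the changing bonds and at which of them share an atom, at nothing beyond in the molecule; the members hold up to 10 non-hydrogen atoms.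

The reactant, `[CH2:9]=[N:7][CH:1](O)[CH:4](C)C#N`, is a single open-chain molecule: a nitrile with C4 next to the cyano carbon, and an imine whose N7 stands between C1 and the methylene end C9. Each of C1 and C4 bears four different groups. Three bonds change at these two carbons as drawn: C1-C4 breaks, C1-H1 breaks and C4-H1 forms. At the saddle point three of the five named atoms, C1, C4 and H1, form a ring; N7 and C9 lie outside it. One product is propanenitrile, `C[CH2:4]C#N`, in which C4 bears the former H1 in the place of C1. The other is `[H]/[O+]=[C-:1]\[N:7]=[CH2:9]`: C1 now has two neighbours only, the oxygen and N7, and a formal negative charge, and the oxygen, bearing its hydrogen, has a formal positive charge.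

In this class one molecule passes through the saddle point; level, geometries and harmonic frequencies: B3LYP-D3(BJ)/def2-SVP; an ideal gas, 298.15 K, 1 atm; barriers count from the minimum at the reactant end of the path. A Gibbs free energy of activation adds to the electronic barrier the changes in zero-point energy, thermal enthalpy and, times minus the temperature, entropy. This step's barrier goes from 64.4 kcal/mol in electronic energy to 58.4 kcal/mol in free energy: by -6.0 kcal/mol. One molecule keeps its translation and nearly all its rotation: the entropy term alone comes to -1.0 kcal/mol. Four in five of 199 counted steps of the class show a correction from -6.1 kcal/mol to -3.2 kcal/mol, median -4.2 kcal/mol; this step's correction lies inside that range. On a further step of the class take 4.2 kcal/mol off the electronic barrier and keep a margin of 1.9 kcal/mol: that held in at least four of five counted steps. What the median correction gives here, 60.2 kcal/mol, misses the computed 58.4 kcal/mol by 1.8 kcal/mol: inside the margin. On the same geometries the more reliable ωB97M-V/def2-TZVP gives this step an electronic barrier of 75.4 kcal/mol.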